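Reading `COC(=O)[C:7]1=[CH:4]C[CH:1]=[CH:8]1.FC(F)(F)[CH:3]=[O:6]>>COC(=O)[C:7]1=[CH:8][C@H:1]2C[C@@H:4]1[C@@H:3](C(F)(F)F)[O:6]2` for the groups at the reacting atoms: C4 and C1, the two ends of the diene, each carry one hydrogen and share the ring methylene between them; the methyl ester group sits on C7, right next to C4, while C8, next to C1, carries a hydrogen; C3, the aldehyde carbon, carries one hydrogen and the trifluoromethyl group, and O6 is the oxygen double-bonded to it. As drawn, from left to right, this step is a hetero-Diels-Alder reaction of a diene with a heterodienophile. On the left stand two molecules. One is a cyclopentadiene bearing the ester group, a five-membered ring of carbons with one double bond between C7 and C4 and another between C8 and C1, the two joined through the single bond C7-C8. The other is trifluoroacetaldehyde, the heterodienophile. On the right stands one molecule, a bridged bicycle holding every atom of both reactants. Two bonds form: C4-C3 and C1-O6. No bond breaks outright in the drawing. C3-O6 drops to a single bond. C4-C7 drops to a single bond. C8-C1 drops to a single bond. C7-C8 rises to a double bond. In the product, C1 and C4 are the bridgeheads, and three bridges span them: the methylene, the pair C8 and C7, and the pair O6 and C3. O6 is now an ether oxygen with C1 and C3 as its neighbours. C1, C4 and C3 are drawn as stereocentres, each with one hydrogen.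

Electronic energies in the gas phase are used throughout; one set of geometries, optimised at B3LYP-D3(BJ)/def2-SVP, serves both levels; a reaction energy is the difference between the separate, relaxed molecules of the two sides. This step's reaction energy reads -11.8 kcal/mol at B3LYP/def2-SVP and -19.4 kcal/mol at B3LYP-D3(BJ)/def2-SVP, a shift of -7.6 kcal/mol. Among the 648 steps counted for this class, shifts run from -8.3 kcal/mol to -5.1 kcal/mol in eight cases of ten, with a median of -6.7 kcal/mol; this step, one of those counted, lies inside that span. Given a further step of the class, the estimate of the reaction energy at B3LYP-D3(BJ)/def2-SVP is the value at B3LYP/def2-SVP less 6.7 kcal/mol, usually to within 1.6 kcal/mol, as far as that span reaches from the median; that margin is on the change of level alone. Worked on this step, -11.8 kcal/mol less 6.7 kcal/mol makes -18.5 kcal/mol; the calculation at B3LYP-D3(BJ)/def2-SVP has -19.4 kcal/mol, 0.9 kcal/mol away, inside the margin.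

How often such an estimate holds was counted on some computed cases of the class; for further cases it may hold less often.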